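The forecaster thought straight away of the two cyano groups. What did it have in front of it? Here is the drawing for you: `CC[N+:3](=[CH2:9])[O-:5].N#C/[CH:6]=[CH:4]/C#N>>CC[N:3]1[CH2:9][C@@H:6](C#N)[C@H:4](C#N)[O:5]1`. As drawn, from left to right, this step is a 1,3-dipolar cycloaddition of a nitrone to an alkene. Partner A is `[CH2:9]=[N+:3]([O-:5])CC`, which bears N3, O5 and C9, and partner B is `N#C/[CH:6]=[CH:4]/C#N`, which bears C4 and C6.

Read the left side with me. N3 carries the ethyl group, a double bond to C9 and a single bond to O5, so it bears the formal plus charge and O5 the formal minus. In the other molecule C6 and C4 share a double bond, and each holds one cyano group and one hydrogen. Now the right side: N3, C9, C6, C4 and O5 make a five-membered ring, the ethyl group stays on N3, and the cyano groups stay on C6 and C4. Which bonds must change? C9-C6 forms and O5-C4 forms, so two new bonds close the ring. C9-N3 drops to a single bond, and C6-C4 drops to a single bond.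

What did the forecaster do with those cyano groups? It reasoned that they would lower the empty orbital of partner B. The forecaster argued that this would make partner B a good match for the nitrone, and that electrons would flow from partner A into partner B. The forecaster judged that two cyano groups should bring the barrier down further than one.

And the two new bonds? The forecaster expected them to be unequally advanced. It mistook C9 for the more nucleophilic end toward this alkene, but in a nitrone that end is the oxygen. From that mistaken premise it argued that the oxygen end would trail. The forecaster reasoned that the alkene would offer no bias of its own, and that any difference would come from partner A. C9-C6 should stand shorter at the transition state, and O5-C4 should stand longer.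

How would the transition state look as a whole? The forecaster argued that the step would be strongly exothermic, with two sigma bonds gained at the expense of two pi bonds. It expected the forming bonds to be still long against their final values, and it concluded that the transition state should lie early.

Now you can turn to the calculation. The setting, unless another is named: electronic energy, B3LYP-D3(BJ)/def2-TZVP//B3LYP-D3(BJ)/def2-SVP, the gas phase, with a barrier measured from the separated molecules. How high is the climb? On the geometries optimised at B3LYP-D3(BJ)/def2-SVP, the saddle point's and those of the minima on both sides, the barrier in electronic energy above the separated molecules in the gas phase comes to 6.6 kcal/mol at M06-2X/def2-TZVP, 6.1 kcal/mol at ωB97M-V/def2-TZVP, 7.9 kcal/mol at ωB97X-D/def2-TZVP and 6.7 kcal/mol at B3LYP-D3(BJ)/def2-TZVP. The blind forecast of 10.0 kcal/mol for the barrier in electronic energy above the separated molecules at B3LYP-D3(BJ)/def2-TZVP//B3LYP-D3(BJ)/def2-SVP in the gas phase lies 3.3 kcal/mol over the calculated value.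

And across the whole step? Here the calculation has a -19.5 kcal/mol reaction energy at B3LYP-D3(BJ)/def2-TZVP//B3LYP-D3(BJ)/def2-SVP in the gas phase, in electronic energy, between the separate, relaxed molecules of the two sides.

What do the molecules pay to take on their transition-state shapes? The electronic distortion energy of partner B at B3LYP-D3(BJ)/def2-SVP in the gas phase, 12.2 kcal/mol, is smaller than that of partner A, 17.1 kcal/mol. Against that payment you can set an electronic interaction energy of -27.4 kcal/mol between the two distorted partners at the transition state at B3LYP-D3(BJ)/def2-SVP in the gas phase.

Next, look at the charge. Charges are IAO charges and bond orders are Wiberg bond orders in the IAO basis, at B3LYP-D3(BJ)/def2-SVP. How much of it moves? Partner A has given up 0.17 e of charge at the transition state, and partner B has taken up 0.17 e of charge at the transition state. Where does it show on the reacting atoms? Partner A has C9 with a charge of -0.26 e at the reactant end of the path, and then C9 with a charge of -0.16 e at the transition state. Its other end has O5 with a charge of -0.50 e at the reactant end of the path, and then O5 with a charge of -0.37 e at the transition state. Partner B has C6 with a charge of -0.16 e at the reactant end of the path, and then C6 with a charge of -0.21 e at the transition state. Its second carbon has C4 with a charge of -0.11 e at the reactant end of the path, and then C4 with a charge of -0.09 e at the transition state.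

Now take the new bonds one at a time. The optimised structure has C9-C6 at 2.14 Å, with C9-C6 at 1.56 Å at the product end of the path to compare. The blind forecast of 2.18 Å for C9-C6 at the transition state is 0.04 Å longer than the calculated value and counts as a hit.

The carbon-oxygen bond comes next, and there you find O5-C4 at 2.01 Å, with O5-C4 at 1.44 Å at the product end of the path to compare. The blind forecast of 2.32 Å for O5-C4 at the transition state is 0.31 Å longer than the calculated value. The guess that C9-C6 would stand shorter than O5-C4 does not hold.

How far have the bonds come? The bond order of C9-C6 at the transition state, 0.42, and that of O5-C4, 0.40, are about the same. Among the older bonds you find a bond order of 1.36 for C9-N3 at the transition state, a bond order of 1.34 for C6-C4 and a bond order of 1.23 for N3-O5. C9-C6 stands at 43% of its change in bond order, and O5-C4 stands at 39% of its change in bond order. The two forming bonds have made 41% of their change in bond order on average. The step has a synchronicity of 0.95 at the transition state. Along the path the bonds change in one stage. And the look of the transition state? The blind forecast that the transition state would be early does not hold: the saddle point is central. On the same geometries the more reliable ωB97M-V/def2-TZVP gives this step a reaction energy of -31.6 kcal/mol.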